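`O=[S:5]1(=O)[CH2:6][CH:9]=[C:1](F)[C@H:7]1c1ccccc1>>O=[S:5]=O.F/[C:1]([CH:9]=[CH2:6])=[CH:7]/c1ccccc1`

`O=[S:5]1(=O)[CH2:6][CH:9]=[C:1](c2ncco2)[C@@H:7]1c1ccccc1>>O=[S:5]=O.c1ccc(/[CH:7]=[C:1](/c2ncco2)[CH:9]=[CH2:6])cc1`

One class holds both reactions shown: taken from left to right as drawn, either one is a cheletropic loss of sulfur dioxide from a 3-sulfolene to a diene.

Both the fluoro member and the oxazol-2-yl member start from a five-membered ring of one sulfur atom and four carbon atoms, and both end in two separate molecules. On each left-hand side, S5 carries two oxygen atoms and is bonded to the methylene carbon C6 and to C7, which bears the phenyl group. C6 is joined to C9, a double bond joins C9 to C1, and C1 is joined to C7. Each right-hand side holds sulfur dioxide, built on S5, beside an open-chain diene with the carbon sequence C6, C9, C1, C7. The bonds C6-S5 and C7-S5 are gone. C6-C9 rises to a double bond, C1-C7 rises to a double bond, and C9-C1 drops to a single bond.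

The one group that is changed stands on C1: a fluorine atom in the fluoro member, an oxazol-2-yl ring in the oxazol-2-yl member. On the left-hand side, C1 is a ring carbon, the neighbour of C7 and C9. On the right-hand side, the group stands on the same atom, now an inner carbon of the diene, with its double bond to C7 and its single bond to C9. In both members, then, the group sits directly on an atom whose bonds change, and the breaking C7-S5 bond lies on the neighbouring atom C7.

At neither level is a structure relaxed again: reactants and products stand as optimised at B3LYP-D3(BJ)/def2-SVP; a reaction energy is, for both members, the difference between the separate, relaxed molecules of the two sides, left-hand side subtracted from right-hand side; neither the kind of energy nor the medium changes: each number is an electronic reaction energy in the gas phase; lower means further towards the negative; at 1.0 kcal/mol or less apart, two reaction energies are too close to call.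

The reaction energies at B3LYP-D3(BJ)/def2-SVP are 3.9 kcal/mol (the fluoro member) and 9.2 kcal/mol (the oxazol-2-yl member); the two differ by 5.3 kcal/mol, with the fluoro member the lower.

At ωB97M-V/def2-TZVP, 13.2 kcal/mol is computed as the reaction energy of the fluoro member, 18.6 kcal/mol as that of the oxazol-2-yl member, so that the fluoro member lies 5.4 kcal/mol lower.

The oxazol-2-yl member's reaction energy less the fluoro member's equals the energy of an exchange on paper, in which the oxazol-2-yl member's reaction runs forwards and the fluoro member's backwards.

On going from B3LYP-D3(BJ)/def2-SVP to ωB97M-V/def2-TZVP the reaction energy of the fluoro member shifts by +9.3 kcal/mol, the one of the oxazol-2-yl member by +9.4 kcal/mol: the difference goes from +5.3 kcal/mol to +5.4 kcal/mol, a change of 0.1 kcal/mol.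

For 397 pairs from 293 reactions of the class, 0.7 kcal/mol is the median size of a difference's change, 9.1 kcal/mol that of a reaction energy's shift; in eight pairs out of ten the change is 1.5 kcal/mol or less; a lower member can be named at B3LYP-D3(BJ)/def2-SVP in 300 pairs: at ωB97M-V/def2-TZVP the same member is lower in 269, the other in none, and the call is too close in 31; this pair was itself counted.

Looking ahead to the next pair of this class, estimate the difference at ωB97M-V/def2-TZVP by the one at B3LYP-D3(BJ)/def2-SVP; eight times out of ten the two lie within 1.5 kcal/mol; the lower member stays the lower in 269 of 300 pairs that can be ranked; for a single reaction energy the median shift is 9.1 kcal/mol, two times the difference's 0.7 kcal/mol or more; agreement between the two settings is counted; the accuracy of either level is a separate matter.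

The rule, applied to this pair, misses by 0.1 kcal/mol, within the 1.5 kcal/mol allowed; the fluoro member stays the lower member, at B3LYP-D3(BJ)/def2-SVP and at ωB97M-V/def2-TZVP.

How often such an estimate holds was counted on some computed cases of the class; for further cases it may hold less often.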